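The methoxy member is drawn as `CO[CH2:3]/[CH:8]=[CH:7]\[CH:2]=[CH2:4]>>CO/[CH:3]=[CH:8]/[CH:7]=[CH:2]\[CH3:4]`, and the methylthio member as `CS[CH2:3]/[CH:8]=[CH:7]\[CH:2]=[CH2:4]>>CS/[CH:3]=[CH:8]/[CH:7]=[CH:2]\[CH3:4]`. Taken from left to right as drawn, the one reaction is a [1,5]-sigmatropic hydrogen shift and so is the other.

Both members share the five-carbon chain C3, C8, C7, C2, C4 and the same bond changes along it. On the left-hand side of each stands a diene: C3 is a saturated carbon bearing H3 and the varied group, C8-C7 and C2-C4 are double bonds, and C4 is a methylene end. On the right-hand side stands an isomeric diene with C4 as a methyl end. The right-hand side has a new H3-C4 bond, and H3-C3 is lost. C3-C8 and C7-C2 each rise to a double bond; C8-C7 and C2-C4 each drop to a single bond. The one group changed is the substituent on C3: methoxy, bound through oxygen, in the methoxy member, and methylthio, bound through sulfur, in the methylthio member. On both sides it sits directly on C3, an atom whose bonds change.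

Reaction energies are ranked with their signs, the more negative being the lower, and not ranked at 1.0 kcal/mol or less apart; neither the kind of energy nor the medium changes: each number is an electronic reaction energy in the gas phase; one definition serves both members: right-hand side less left-hand side, taken between the reactant and the product, each at its lowest located minimum; structures are not part of the comparison: reactants and products are those optimised at B3LYP-D3(BJ)/def2-SVP for both levels. The reaction energies at B3LYP-D3(BJ)/def2-SVP are -9.4 kcal/mol (the methoxy member) and -2.9 kcal/mol (the methylthio member): a difference of 6.5 kcal/mol, and the methoxy member lies lower. At ωB97M-V/def2-TZVP the methoxy member shows a reaction energy of -7.8 kcal/mol, the methylthio member one of -1.9 kcal/mol; the methoxy member's reaction energy is the lower of the two, by 5.9 kcal/mol. The methylthio member's reaction energy less the methoxy member's equals the energy of an exchange on paper, in which the methylthio member's reaction runs forwards and the methoxy member's backwards. On going from B3LYP-D3(BJ)/def2-SVP to ωB97M-V/def2-TZVP the reaction energy of the methoxy member shifts by +1.6 kcal/mol, the one of the methylthio member by +1.0 kcal/mol; the difference between the two changes by 0.6 kcal/mol, from +6.5 kcal/mol to +5.9 kcal/mol. For 146 pairs from 105 reactions of the class, by size, reaction energies shift by 1.9 kcal/mol in the median and differences change by 0.7 kcal/mol; eight in ten differences change by no more than 1.6 kcal/mol; of 81 pairs with a lower member at B3LYP-D3(BJ)/def2-SVP, that member is still the lower at ωB97M-V/def2-TZVP in 57, the other one in none, and the call is too close in 24; this pair was itself counted. Looking ahead to the next pair of this class, no correction is applied: the difference at B3LYP-D3(BJ)/def2-SVP is taken over at ωB97M-V/def2-TZVP, and eight times out of ten that misses by 1.6 kcal/mol or less; of the 81 ranked pairs the ranking survives in 57; for a single reaction energy the median shift is 1.9 kcal/mol, two times the difference's 0.7 kcal/mol or more; the 1.6 kcal/mol reflects how the differences scatter, not how accurate either level is. The rule, applied to this pair, misses by 0.6 kcal/mol, within the 1.6 kcal/mol allowed; at B3LYP-D3(BJ)/def2-SVP as at ωB97M-V/def2-TZVP, the lower reaction energy belongs to the methoxy member.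

How often such an estimate holds was counted on some computed cases of the class; for further cases it may hold less often.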